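`Clc1cccc([C:7]#[N+:8][O-:6])c1.CS[CH:1]=[CH2:4]>>CS[C@H:1]1[C:7](c2cccc(Cl)c2)=[N:8][O:6][CH2:4]1`

`CC[C:7]#[N+:8][O-:6].CS[CH:1]=[CH2:4]>>CC[C:7]1=[N:8][O:6][CH2:4][C@@H:1]1SC`

Taken from left to right as drawn, the one reaction is a 1,3-dipolar cycloaddition of a nitrile oxide to an alkene and so is the other.

The single change between the two structures is the group on C7: a 3-chlorophenyl ring in the 3-chlorophenyl member, an ethyl group in the ethyl member. On the left-hand side of each reaction stand two separate molecules. One is the nitrile oxide, in which C7 is triply bonded to N8 and N8 is bonded to O6, with a positive formal charge on N8 and a negative one on O6. The other is the alkene, whose double bond C1-C4 has a methylsulfanyl group on C1 and a methylene end at C4. On the right-hand side stands one molecule, a five-membered ring running C1, C7, N8, O6, C4, with no formal charges. Two bonds form in both members, C7-C1 and O6-C4. None is gone from the drawing: C1-C4 drops to a single bond, and C7-N8 is drawn as a double bond on the right-hand side. The changed group stands on C7 on both sides, directly on an atom whose bonds change; in the product, C7 is the ring carbon next to C1, which bears the sulfur. In the 3-chlorophenyl member the chlorine lies further off, at the meta position of the phenyl ring relative to C7.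

At neither level is a structure relaxed again: reactants and products stand as optimised at B3LYP-D3(BJ)/def2-SVP; either member's reaction energy is a difference between the separate, relaxed molecules of the two sides: right-hand side less left-hand side; the four reaction energies are electronic energies, computed for the gas phase; lower means further towards the negative; at 1.0 kcal/mol or less apart, two reaction energies are too close to call.

The reaction energies at B3LYP-D3(BJ)/def2-SVP are -43.5 kcal/mol (the 3-chlorophenyl member) and -42.1 kcal/mol (the ethyl member); the difference comes to 1.4 kcal/mol, and the lower value belongs to the 3-chlorophenyl member.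

Taken at ωB97M-V/def2-TZVP, the reaction energy is -48.7 kcal/mol in the 3-chlorophenyl member's case and -47.4 kcal/mol in the ethyl member's; the difference comes to 1.3 kcal/mol, and the lower value belongs to the 3-chlorophenyl member.

The difference, the ethyl member's reaction energy less the 3-chlorophenyl member's, is itself a reaction energy: that of a formal exchange, the ethyl member's reaction run forwards and the 3-chlorophenyl member's run backwards.

Putting ωB97M-V/def2-TZVP in place of B3LYP-D3(BJ)/def2-SVP shifts the 3-chlorophenyl member's reaction energy by -5.2 kcal/mol and the ethyl member's by -5.3 kcal/mol; the difference reads +1.4 kcal/mol at B3LYP-D3(BJ)/def2-SVP and +1.3 kcal/mol at ωB97M-V/def2-TZVP and so changes by 0.1 kcal/mol.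

For 865 pairs from 961 reactions of the class, signs aside, the median is 7.1 kcal/mol for a reaction energy's shift and 0.5 kcal/mol for a difference's change, and 1.1 kcal/mol bounds the change in eight pairs out of ten; for the 624 pairs that can be ranked at B3LYP-D3(BJ)/def2-SVP, the ranking at ωB97M-V/def2-TZVP is the same in 542, reversed in none and too close to call in 82; that count includes this pair.

Looking ahead to the next pair of this class, estimate the difference at ωB97M-V/def2-TZVP by the one at B3LYP-D3(BJ)/def2-SVP; eight times out of ten the two lie within 1.1 kcal/mol; of the 624 ranked pairs the ranking survives in 542; one reaction energy alone shifts by 7.1 kcal/mol in the median, at least double the 0.5 kcal/mol of a difference; the accuracy of either level is not what these counts test.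

Held against that rule, this pair's difference changes by 0.1 kcal/mol, within the rule's 1.1 kcal/mol; and the 3-chlorophenyl member keeps the lower reaction energy from B3LYP-D3(BJ)/def2-SVP to ωB97M-V/def2-TZVP.

How often such an estimate holds was counted on some computed cases of the class; for further cases it may hold less often.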